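At the reactant end of the path stand the two molecules on the left of this scheme: `[cH:2]1[cH:9][cH:10][n:3][n:4][cH:1]1.COC[CH:5]=[CH2:7]>>COC[C@H:5]1[C@@H:1]2[CH:2]=[CH:9][C@@H:10]([N:3]=[N:4]2)[CH2:7]1`. The step drawn here, read from left to right, is a Diels-Alder reaction of an azine with an alkene or allene.

As a synthetic chemist I begin with what the drawing gives me. The ring has six atoms, running C1, C2, C9, C10, N3, N4 and back to C1. The two nitrogens are neighbours, C1 is bonded to N4, and C10 is bonded to N3. The alkene partner has its double bond between C5 and C7. C5 carries the methoxymethyl side chain and C7 is the methylene end. The ether oxygen and its methyl group stay out of the drawn changes.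

Two new carbon-carbon bonds are drawn, C10-C7 and C1-C5, each joining a ring carbon to an alkene carbon. Reading the right side of the scheme, C1 and C10 become the two bridgehead carbons, linked by three bridges: C2 and C9, N3 and N4, and C5 and C7. The side chain ends up on C5, which is bonded to C1, the carbon attached to N4. So C2-C9 rises to a double bond, N3-N4 rises to a double bond, and C7-C5 drops to a single bond.

Now for energies and bond strengths along the path. Unless something else is named, an energy here is an electronic energy at B3LYP-D3(BJ)/def2-SVP in the gas phase and a barrier is counted from the complex of the two partners. By bond order is meant the Wiberg bond order in the IAO basis.

The atoms to watch are the two pairs that have to meet, C10 with C7 and C1 with C5. At 23% of the stretch of the path in which the bonds change, the electronic energy at B3LYP-D3(BJ)/def2-SVP in the gas phase is 19.1 kcal/mol above the complex of the two partners, with C10-C7 at 2.42 Å (bond order 0.12), C1-C5 at 2.44 Å (0.12).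

Where on the path does the top of the climb lie? The transition state lies at 54% of the stretch of the path in which the bonds change. And how high is that top? The climb comes out as a barrier of 27.5 kcal/mol above the complex of the two partners, in electronic energy at B3LYP-D3(BJ)/def2-SVP in the gas phase. A second calculation gives a barrier of 29.0 kcal/mol above the complex of the two partners, in electronic energy at ωB97M-V/def2-TZVP//B3LYP-D3(BJ)/def2-SVP in the gas phase.

Do C10-C7 and C1-C5 change together, or one after the other? Along the path C10-C7 and C1-C5 change together. The path has a single stage.

Is the transition state early, central or late? Early or late is judged here by the bond orders: on average the two forming bonds have come 45% of their way at the transition state (early under 40%, late over 60%), which makes it central; the place on the way, in per cent of the stretch, is a second measure.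

Past the top, I look again at the same two pairs, C10 with C7 and C1 with C5. At 76% of the stretch of the path in which the bonds change, the electronic energy at B3LYP-D3(BJ)/def2-SVP in the gas phase is 19.8 kcal/mol above the complex of the two partners, with C10-C7 at 1.87 Å (bond order 0.73), C1-C5 at 1.93 Å (0.69). The path goes on beyond the point at 76% of that stretch: the energy there is still 22.8 kcal/mol above the minimum at the product end of the path. The calculation gives a reaction energy of -3.0 kcal/mol between the minima at the two ends of the path, in electronic energy at B3LYP-D3(BJ)/def2-SVP in the gas phase.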